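Take the diazo compound `COC(=O)C(C#N)=[N+]=[N-]` and the chloroalkyne `C#CCl`, and look at what sits on the atoms that are about to react. The diazo carbon bears two groups, a methyl ester group and a cyano group. From that carbon runs a chain of two nitrogens, with a formal plus on the middle nitrogen and a formal minus on the terminal one. The alkyne is small: chlorine on one end, hydrogen on the other. Here is the reaction with its atoms labelled: `COC(=O)[C:6](C#N)=[N+:9]=[N-:2].Cl[C:4]#[CH:8]>>COC(=O)[C@:6]1(C#N)[N:9]=[N:2][CH:8]=[C:4]1Cl`.

So C6 is the diazo carbon, N9 the middle nitrogen and N2 the terminal one, while C4 carries the chlorine and C8 the hydrogen. What do you get when these two partners meet? Count the atoms: three from the diazo chain and two from the alkyne. The product as drawn has a five-membered ring that runs C6, N9, N2, C8, C4 and back to C6, so this is a cycloaddition.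

Which end of the alkyne goes where? The drawing tells you: C6 bonds to C4, and N2 bonds to C8. The chlorine therefore stands on the ring carbon next to C6, and the ring hydrogen stands on the carbon next to N2. Now look at C6 in the product. It has four single bonds, to the ester carbon, the cyano carbon, N9 and C4, and these four groups are all different, so C6 is a stereocentre. The formal charges of the diazo chain are gone from the drawing. At the saddle point the reacting atoms form a ring of five atoms, and the ester carbonyl group there is s-trans to the reacting C6-N9 bond.

How high is the barrier to that saddle point?

Energies are electronic, at B3LYP-D3(BJ)/def2-SVP; the barrier is counted from the complex of the two partners; each number in a solvent rests on single points at the gas-phase geometries and is set against the gas phase; 0.5 kcal/mol or less counts as about the same. The calculation gives this step a barrier of 22.9 kcal/mol in the gas phase. The conductor-like model raises the barrier by 1.5 kcal/mol in acetonitrile and raises it by 0.8 kcal/mol in toluene. SMD raises the barrier by 0.9 kcal/mol in acetonitrile and raises it by 0.3 kcal/mol in toluene: the second counts as about the same as in the gas phase. For acetonitrile SMD leaves the barrier 0.6 kcal/mol below the conductor-like model's, the larger of the two gaps between the models. By charge is meant the IAO charge. The labelled atoms are the diazo carbon C6, the nitrogens N9 and N2, and the alkyne carbons C4 and C8: C6-C4 and N2-C8 form, C6-N9 drops to a single bond, C4-C8 drops from a triple to a double bond, and N9-N2 is drawn double on both sides. At the transition state the labelled atoms bear 0.23 e less charge, signs aside, than at the reactant end of the path. Of every 100 steps computed alike whose labelled atoms bear over 0.10 e less charge, signs aside, at the transition state, acetonitrile in the conductor-like model lowers the barrier in 31, leaves it about the same in 36 and raises it in 33: this step is one of the 33 with the higher barrier; in SMD acetonitrile raises this step's barrier.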